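How high is the barrier of the step `C(CCn1c[n+](c2[c:3]([O-:6])nc(N)nc21)C)C([O-])=O.[CH3:7][Br:2]>>c12[c:3](nc(N)nc1n(CCCC([O-])=O)c[n+]2C)[O:6][CH3:7].[Br-:2]`? O6 carries a formal negative charge and sits on C3, a ring carbon with two ring neighbours: a nitrogen and a ring-fusion carbon. That fusion carbon bears the positively charged, methylated ring nitrogen, and the amino group stands on the carbon beyond the nitrogen next to C3. C7 carries three hydrogens and Br2. The new bond O6-C7 forms and C7-Br2 breaks. In kind, the step is a halide displacement at carbon by an aryloxide. Two questions stay open. Which kind of energy does a quoted barrier carry, and what does the count take as its zero?

For a first number, counting starts at the isolated molecules, in gas-phase electronic energy, except where stated. Energies and structures rest on OrbMol v2, which is a neural network potential. The calculation gives the step a 17.3 kcal/mol barrier above the separated molecules, in electronic energy. The path began from a single starting conformer.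

Now the kind of energy. The free energy used here treats low modes after Grimme: the entropy of each vibration lies between that of a harmonic oscillator and that of a free rotor, the softer vibrations lying closer to the rotor, while zero-point energy and enthalpy stay harmonic. In this kind of energy this step has a 30.0 kcal/mol barrier above the separate molecules, in free energy (Grimme's treatment of low modes, 1 atm and 298 K). On the scale of free energy, the barrier counted from the isolated molecules stands 12.7 kcal/mol above its value in electronic energy.

Now the zero. Two partners offer two places to count from: apart, or gathered as one unit. For the gathered partners the computed step shows a 26.1 kcal/mol barrier above the partners' complex, in electronic energy. From the two partners' complex the electronic barrier is 8.8 kcal/mol higher than from the isolated molecules. The free-energy counterpart is a 28.0 kcal/mol barrier above the complex of the two partners, in free energy. The potential approximates ωB97M-V in def2-TZVPD.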